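Student: When people quote "the barrier" for this step, which number do they mean?

Tutor: Begin with the bonds. In `c1c[n:3]c2c(nc(-c3ccc(cc3)[N+](=O)[O-])o2)c1.[CH3:6][Br:4]>>c1(nc2c([n+:3]([CH3:6])ccc2)o1)-c1ccc([N+](=O)[O-])cc1.[Br-:4]`, N3-C6 forms and C6-Br4 breaks. As drawn, the step is a substitution of halide by a pyridine-type nitrogen. Now read the two sides. On the left, the substrate has a neutral ring nitrogen, N3, and the bromomethane has its carbon, C6, bonded to Br4. On the right, N3 carries C6 and a formal positive charge, and Br4 stands alone as bromide. Two neutral molecules are drawn on one side and a pair of ions on the other. One saddle point stands between these two pictures, and several correct numbers can be quoted for it. How high is it in the plainest convention? What becomes of that figure in another kind of energy? And from where is the count made?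

The neural network potential OrbMol v2 gave the energies and structures. From here on, gas-phase electronic energy is meant, measured from the isolated molecules, except where stated. For the height of the saddle point, the calculation finds a barrier that comes to 33.1 kcal/mol above the isolated molecules, in electronic energy. The path began from one initial conformer.

Now turn to the second question. The same saddle point then carries a barrier that comes to 44.9 kcal/mol above the separated molecules, in free energy (low modes after Grimme, 1 atm and 298 K). The treatment after Grimme gives each vibration an entropy between that of a harmonic oscillator and that of a free rotor, closer to the rotor the softer the vibration, while zero-point energy and enthalpy stay harmonic. Free energy instead of electronic energy raises the barrier measured from the separate molecules by 11.8 kcal/mol.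

Next, leave the kind of energy and turn to the zero. Two partners offer two zeros, and each one yields its own figure. The second zero gives this step a barrier that comes to 37.1 kcal/mol above the partners' complex, in electronic energy. Put beside the figure you met earlier, counting from the complex of both partners instead of the separate molecules puts 4.0 kcal/mol on the electronic barrier. The same saddle point and the same zero also carry a barrier that comes to 38.9 kcal/mol above the complex of the two partners, in free energy. The potential was trained to match ωB97M-V in def2-TZVPD.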